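The forecaster could see the drawn structures, the bonds that change, the level of theory and the medium. It could see no number from any calculation. That leaves about what a chemist has with a drawing and a pencil.

Here is the step: `FC(F)(F)/[CH:4]=[CH:9]/[CH:2]=[CH:1]/COC[CH:8]=[CH2:7]>>FC(F)(F)[C@H:4]1[CH2:7][C@H:8]2COC[C@H:1]2[CH:2]=[CH:9]1`. The step drawn here, read from left to right, is an intramolecular Diels-Alder reaction.

Read the drawing from the left. The trifluoromethyl group stands on C4. There is a double bond between C4 and C9 and another between C1 and C2, and the single bond C2-C9 joins the two. From C1 a chain of a methylene, an ether oxygen and a second methylene runs to C8, and C8 carries a terminal double bond to C7. Two bonds form, C1-C8 and C4-C7. C2-C9 rises to a double bond, while C1-C2, C9-C4 and C8-C7 each drop to a single bond. The product carries a five-membered ring holding the oxygen, fused to a six-membered ring with one double bond.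

From these structures the forecaster reasoned that neither partner would be activated in the usual complementary sense. It thought the trifluoromethyl group should make the diene electron-poor. The forecaster argued that such a diene and a plain alkene would give a weak orbital match, which should push the barrier up. The forecaster expected the tether to bring some relief by holding the partners close. For the lengths, the forecaster reasoned that the short tether would pull C1 and C8 together, so C1-C8 should be the more advanced bond. The forecaster expected C4-C7 to stay farther apart, because the trifluoromethyl group should resist close approach. The forecaster concluded that the double bonds would be only partly reorganized and that the transition state would be central.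

Now the calculation, beginning with the saddle point itself. The optimised structure has a single imaginary frequency of 457i cm-1, and the path runs in one stage.

Take the bond that closes the oxygen ring. Here the saddle point shows C1-C8 at 2.28 Å at the transition state. The forecast of 2.18 Å for C1-C8 came out 0.10 Å too short, which counts as a hit. Across the forming ring, at the carbon with the trifluoromethyl group, the calculation has C4-C7 at 2.24 Å. The forecast of 2.36 Å for C4-C7 came out 0.12 Å too long, which counts as a hit. Set side by side, C1-C8 at the transition state, 2.28 Å, is longer than C4-C7, 2.24 Å. Finished bonds give the yardstick: the path ends with C1-C8 at 1.55 Å at the product end of the path and C4-C7 at 1.53 Å.

The next question is how much bonding is there at the saddle point. Bond orders are Wiberg bond orders in the IAO basis and charges are IAO charges, at B3LYP-D3(BJ)/def2-SVP. The bond order of C1-C8 at the transition state, 0.31, and that of C4-C7, 0.36, are about the same. Read as progress, C1-C8 stands at 32% of its change in bond order at the transition state, and C4-C7 stands at 36% of its change in bond order. C4-C7 and C1-C8 are about equally far along at the transition state. Turning to the motion over the saddle point, of the stretching of the two forming bonds in the imaginary mode, C1-C8 makes up 49%, and of the stretching of the two forming bonds in the imaginary mode, C4-C7 makes up 51%.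

The bonds already present in the reactant come next. Along the four-carbon chain the saddle point has C2-C9 with a bond order of 1.38 at the transition state, C1-C2 with a bond order of 1.50 and C9-C4 with a bond order of 1.47. The alkene carries C8-C7 with a bond order of 1.54. Back to the two new bonds: on average the two forming bonds stand at 34% of their change in bond order. As for the place of the saddle point on the path, the blind forecast that the transition state would be central does not hold: this is an early transition state.

Last come the energies. For these, energies are given in electronic energy with zero-point energy at ωB97M-V/def2-TZVP//B3LYP-D3(BJ)/def2-SVP in the gas phase and a barrier is counted from the reactant at its lowest located minimum, unless something else is named. The step as a whole comes out at a -37.2 kcal/mol reaction energy in electronic energy with zero-point energy between the reactant and the product, each at its lowest located minimum at ωB97M-V/def2-TZVP//B3LYP-D3(BJ)/def2-SVP in the gas phase. The climb to the saddle point is a 26.4 kcal/mol barrier in electronic energy with zero-point energy above the reactant at its lowest located minimum at ωB97M-V/def2-TZVP//B3LYP-D3(BJ)/def2-SVP in the gas phase. The blind forecast of 27.0 kcal/mol for the barrier in electronic energy with zero-point energy above the reactant at its lowest located minimum at ωB97M-V/def2-TZVP//B3LYP-D3(BJ)/def2-SVP in the gas phase came out 0.6 kcal/mol too high, which counts as a hit.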